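`[CH:5]#[CH:1].C[NH:8][NH:3][CH3:7]`

Six atoms make up the ring in which the bonds change at the saddle point: C1 and C5 of the alkyne, then H7, C7, N3 and N8 of the hydrazine. The starting materials are acetylene, `[CH:5]#[CH:1]`, and the dimethylhydrazine `C[NH:8][NH:3][CH3:7]`. Reading round the ring, N8-C1 forms and H7-C5 forms, which ties the methylamino nitrogen to one alkyne carbon and puts a hydrogen on the other. To pay for that, N3-N8 breaks and C7-H7 breaks. What is left of the hydrazine keeps C7 and N3, and C7-N3 rises to a double bond. In the alkyne, C1-C5 drops from a triple to a double bond. The products are the enamine `C[NH:8][CH:1]=[CH2:5]` and the small imine `[NH:3]=[CH2:7]`.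

Anyone planning with this step asks two things. How high is the barrier? And how far does that number depend on the level at which it is worked out? A word on conventions comes before any energy: the level is B3LYP-D3(BJ)/def2-SVP in the gas phase and the energies are given in electronic energy, unless something else is named; a barrier is counted from the separated molecules. The saddle point and the minima on both sides were optimised at that level, and every other level is a single point on those structures.

For the geometry's own level the calculation finds a barrier in electronic energy above the separated molecules at B3LYP-D3(BJ)/def2-SVP in the gas phase that comes to 43.6 kcal/mol. The energy change of the whole step is a reaction energy in electronic energy between the separate, relaxed molecules of the two sides at B3LYP-D3(BJ)/def2-SVP in the gas phase that comes to -47.5 kcal/mol.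

What does the dispersion term contribute? Here, at B3LYP-D3(BJ)/def2-SVP, in electronic energy, the D3(BJ) dispersion term lowers the barrier, counted from the separated molecules, by 6.1 kcal/mol. With that term left out, the result is a barrier in electronic energy above the separated molecules at B3LYP/def2-SVP//B3LYP-D3(BJ)/def2-SVP in the gas phase that comes to 49.7 kcal/mol, alongside a reaction energy in electronic energy between the separate, relaxed molecules of the two sides at B3LYP/def2-SVP//B3LYP-D3(BJ)/def2-SVP in the gas phase that comes to -47.0 kcal/mol.

Next come the two levels with the other basis set. One of them yields a barrier in electronic energy above the separated molecules at M06-2X/def2-TZVP//B3LYP-D3(BJ)/def2-SVP in the gas phase that comes to 56.1 kcal/mol, and going from B3LYP-D3(BJ)/def2-SVP to M06-2X/def2-TZVP//B3LYP-D3(BJ)/def2-SVP, in electronic energy in the gas phase, raises the barrier, counted from the separated molecules, by 12.5 kcal/mol. Its value for the whole step is a reaction energy in electronic energy between the separate, relaxed molecules of the two sides at M06-2X/def2-TZVP//B3LYP-D3(BJ)/def2-SVP in the gas phase that comes to -43.6 kcal/mol.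

The remaining level returns a barrier in electronic energy above the separated molecules at ωB97M-V/def2-TZVP//B3LYP-D3(BJ)/def2-SVP in the gas phase that comes to 54.2 kcal/mol. Against the geometry's own level, going from B3LYP-D3(BJ)/def2-SVP to ωB97M-V/def2-TZVP//B3LYP-D3(BJ)/def2-SVP, in electronic energy in the gas phase, raises the barrier, counted from the separated molecules, by 10.6 kcal/mol. For the step from starting materials to products it has a reaction energy in electronic energy between the separate, relaxed molecules of the two sides at ωB97M-V/def2-TZVP//B3LYP-D3(BJ)/def2-SVP in the gas phase that comes to -44.5 kcal/mol.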